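In `O=[C:4]=[CH:3]Br.C1COC(C[CH:8]=[O:5])O1>>O=[C:4]1[C@@H:3](Br)[C@H:8](CC2OCCO2)[O:5]1` two bonds have to be made, C3-C8 and C4-O5, and two others, C3-C4 and C8-O5, each drop to a single bond. Nothing between the labelled atoms is broken outright. The left side of the scheme shows a ketene and an aldehyde, and the right side shows one compound in which two rings are joined by a methylene link.

The step drawn here, read from left to right, is a [2+2] cycloaddition of a ketene with a carbonyl compound to a beta-lactone.

Take the ketene partner atom by atom. C4 is its central carbon, bonded to C3 and to the unlabelled oxygen, which stays on C4 throughout as the carbonyl oxygen of the product. C3 is the terminal carbon of the ketene, and it bears one hydrogen and one bromine atom. This bromine is the sole substituent other than hydrogen on the ketene, and it stays on C3 in the product.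

The aldehyde partner contributes C8 and O5. O5 is the carbonyl oxygen and carries nothing else. C8 bears one hydrogen and a methylene group, and that methylene is attached in turn to the acetal carbon of a dioxolane ring. The acetal carbon therefore stands two bonds away from C8, and it bears a hydrogen and the two ring oxygens.

The dioxolane is a five-membered ring of two oxygen atoms and three carbon atoms, and it is the same on both sides of the scheme. The new ring of the product has four atoms. Going round it, C3 is bonded to C4, C4 to O5, O5 to C8 and C8 back to C3. In this ring C4 is the lactone carbonyl carbon, C3 bears the bromine and a hydrogen, and C8 bears a hydrogen and the side chain that ends in the dioxolane. The product is drawn with a defined configuration at both C3 and C8, the two carbons that the new carbon-carbon bond joins.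

Counted from the complex of the two partners, the energies are electronic, at B3LYP-D3(BJ)/def2-SVP in the gas phase; how far a bond has come is measured by the share made of its change in Wiberg bond order from end to end of the path.

This step's barrier is 18.6 kcal/mol and its reaction energy -31.2 kcal/mol.

The saddle point has C3-C8 at 2.40 Å (bond order 0.28) and C4-O5 at 1.66 Å (bond order 0.55).

The 342 steps of its class, computed alike, have a median of 34% for how far the two forming bonds have come at the saddle point, and eight of ten lie between 29% and 41%; here it is 40% on the mean: this step lies at the upper edge of that span, within a point of its end.

Up to a reaction energy of -30.7 kcal/mol, their median, these steps make up the more downhill half, with saddle points at a median of 32%; the other half at 36%: 4 points apart, the more downhill half the less far along, but step by step the tie is weak (a correlation of +0.33 between reaction energy and progress; under +0.50): in this class the two halves do not part clearly; this step is of the more downhill half.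

Beside two other classes computed alike, from the most downhill on, each with its median reaction energy and the median of how far the bonds have come at its saddle points: 205 steps of the kind a 1,3-dipolar cycloaddition of a nitrile sulfide to an alkyne: -75.4 kcal/mol, 18%; this step's own class, 342 steps: -30.7 kcal/mol, 34%; 158 steps of the kind a loss of carbon monoxide from a furan-2,3-dione to an alpha-oxoketene: +18.8 kcal/mol, 69%.

Eight of ten or more of the steps of this step's class keep within 7 points of its median; allow for as much on a next step of the class.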